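`CC1(C)CC(=O)[N-:1]/[N+:3]1=[CH:8]\C.C[CH:4]=[O:5]`

C8-C4 and N1-O5 are the bonds that have to be made in the step `CC1(C)CC(=O)[N-:1]/[N+:3]1=[CH:8]\C.C[CH:4]=[O:5]>>CC1(C)CC(=O)[N:1]2[N:3]1[C@H:8](C)[C@H:4](C)[O:5]2`. C8-N3 drops to a single bond, and C4-O5 drops to a single bond. In `C/[CH:8]=[N+:3]1\[N-:1]C(=O)CC1(C)C`, N1 bears the formal negative charge, N3 bears the formal positive charge and C8 carries a methyl group. In `C[CH:4]=[O:5]`, C4 carries a methyl group and O5 is the carbonyl oxygen. The product `C[C@@H:4]1[O:5][N:1]2C(=O)CC(C)(C)[N:3]2[C@@H:8]1C` joins N1, N3, C8, C4 and O5 in a new ring. The step drawn here, read from left to right, is a 1,3-dipolar cycloaddition of an azomethine imine to a carbonyl group. This way round is one of two ways in which these two partners could add; calculation alone does not settle which way such partners take in an experiment.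

The saddle point treated here is the exo transition state. How high does the path climb between these partners? How does that height respond when the kind of energy changes? And which figure does a writer mean by "the barrier"?

To put a height on the path, energies are given in electronic energy at ωB97M-V/def2-TZVP//B3LYP-D3(BJ)/def2-SVP in the gas phase and a barrier is counted from the separated molecules, unless something else is named. In the calculation, the exo transition state has a barrier that comes to 27.5 kcal/mol above the separated molecules, in electronic energy at ωB97M-V/def2-TZVP//B3LYP-D3(BJ)/def2-SVP in the gas phase.

This bare electronic figure is the starting point for each of the other kinds. The zero-point energy comes next, and with it the step shows a barrier that comes to 30.3 kcal/mol above the separated molecules, in electronic energy with zero-point energy at ωB97M-V/def2-TZVP//B3LYP-D3(BJ)/def2-SVP in the gas phase.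

The enthalpy of activation is the difference in enthalpy between the transition state and the separated molecules, with zero-point energy, thermal energy and the pressure-volume term included. For this step the computed value is a barrier that comes to 29.0 kcal/mol above the separated molecules, in enthalpy at ωB97M-V/def2-TZVP//B3LYP-D3(BJ)/def2-SVP in the gas phase.

The next kind is free energy, and here the step carries a barrier that comes to 44.5 kcal/mol above the separated molecules, in free energy (harmonic, 1 atm) at ωB97M-V/def2-TZVP//B3LYP-D3(BJ)/def2-SVP in the gas phase.

What does the treatment of the low modes do to this figure? The calculation yields a barrier that comes to 44.4 kcal/mol above the separated molecules, in free energy (low modes after Grimme, 1 atm) at ωB97M-V/def2-TZVP//B3LYP-D3(BJ)/def2-SVP in the gas phase.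

The standard state is the remaining choice. With harmonic modes, the saddle point stands at a barrier that comes to 42.6 kcal/mol above the separated molecules, in free energy (harmonic, 1 M) at ωB97M-V/def2-TZVP//B3LYP-D3(BJ)/def2-SVP in the gas phase. With the low modes treated after Grimme, the same saddle point stands at a barrier that comes to 42.5 kcal/mol above the separated molecules, in free energy (low modes after Grimme, 1 M) at ωB97M-V/def2-TZVP//B3LYP-D3(BJ)/def2-SVP in the gas phase.

Where does the step lead once the ring has closed? The path ends with a reaction energy of 22.9 kcal/mol between the minima at the two ends of the path, in electronic energy at ωB97M-V/def2-TZVP//B3LYP-D3(BJ)/def2-SVP in the gas phase. It also shows a reaction energy of 29.8 kcal/mol between the minima at the two ends of the path, in electronic energy at B3LYP-D3(BJ)/def2-SVP in the gas phase.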